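`N=[C:4]=[CH2:2].N[C:8](=O)[C:6](N)=O`

A ring of four reacting atoms, C2, C4, C6 and C8, holds every bond that changes at the saddle point of `N=[C:4]=[CH2:2].N[C:8](=O)[C:6](N)=O>>[H]/N=[C:4](\[C:6](N)=O)[CH2:2][C:8](N)=O`. The steps classed with this one are steps that start from two molecules, taken from a public data set and computed anew; they share one pattern of bonds with it: two carbon-carbon bonds form, a carbon-carbon bond breaks and a carbon-carbon double bond becomes a single bond. The sorting looks at the changing bonds and at which of them share an atom, at nothing beyond in the molecules; the members hold up to 10 non-hydrogen atoms. One molecule, `N=[C:4]=[CH2:2]`, is a cumulated chain of three non-hydrogen atoms: the methylene carbon C2 is doubly bonded to the central carbon C4, and C4 carries a double bond to a nitrogen with one hydrogen. The other molecule, `N[C:8](=O)[C:6](N)=O`, is oxamide, in which two amide carbons are joined by a single bond; C6 and C8 each bear a doubly bonded oxygen and an amino group. The C6-C8 bond breaks, which parts the two amide carbons. Each of them then takes a partner from the other molecule. The new C2-C8 bond joins the methylene carbon to one amide carbon, and the new C6-C4 bond joins the central carbon to the other. The C2-C4 bond drops to a single bond. The product, `[H]/N=[C:4](/[CH2:2][C:8](N)=O)[C:6](N)=O`, is an open chain of four carbons: the methylene carbon C2 now bears the amide carbon C8, and the imine carbon C4 now bears the amide carbon C6. One level throughout, B3LYP-D3(BJ)/def2-SVP, gas phase, geometries and harmonic frequencies included; in this class two molecules meet at the saddle point; each barrier is taken from the separated molecules. To the electronic barrier is added the change in zero-point energy, the energy that a molecule's vibrations keep even at absolute zero. A correction of +0.1 kcal/mol leads from this step's barrier of 64.1 kcal/mol in electronic energy to 64.2 kcal/mol with zero-point energy. 186 of this class's steps give a median correction of +0.9 kcal/mol; their middle four fifths span +0.1 kcal/mol to +1.5 kcal/mol; the step told here lies at the lower end of that range. With 0.9 kcal/mol added, the electronic barrier met the barrier with zero-point energy within 0.8 kcal/mol in at least four of five counted steps; the same serves for a further step of the class. 64.1 kcal/mol plus 0.9 kcal/mol makes 65.0 kcal/mol; computed: 64.2 kcal/mol; the gap, 0.8 kcal/mol, lies inside the margin.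

How often such an estimate holds was counted on some computed cases of the class; for further cases it may hold less often.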